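Reading straight off the drawing: `C/[C:7](C1OCCO1)=[S+:8]\[O-:5].N#CC[C:1]#[CH:4]>>C[C@:7]1(C2OCCO2)[S:8][O:5][CH:4]=[C:1]1CC#N`. C7 carries a methyl group and a dioxolane ring, attached through the ring carbon that sits between the two ring oxygens, and C7 is double-bonded to S8. S8 bears the positive charge and is joined to O5, which bears the negative one, so this molecule is a dipole running from C7 through S8 to O5. The partner is a small alkyne. C4 is its terminal carbon, with one hydrogen on it. C1 carries a cyanomethyl group, so a methylene stands between C1 and the cyano group. In this step the two ends of the dipole both bond to the alkyne: C7-C1 forms at the carbon end and O5-C4 forms at the oxygen end. C7-S8 drops to a single bond, and C1-C4 drops to a double bond. New in the product is a ring of five atoms closed by those two bonds, with the formal charges gone and S8 neutral between C7 and O5. C7 is now a stereocentre with four single bonds.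

We have computed 36 reactions of this reaction's class ourselves and counted them into a card (the numbers of one class's reactions, counted together); as drawn, each of them is a 1,3-dipolar cycloaddition of a sulfine (a thiocarbonyl oxide) to an alkyne; these reactions all pair a thiocarbonyl S-oxide with a terminal alkyne; where a reaction has more than one path, the card counts the one that bonds the substituted carbon of the alkyne to the carbon end of the dipole. Energies are electronic energies at ωB97M-V/def2-TZVP//B3LYP-D3(BJ)/def2-SVP in the gas phase; a barrier counts from the separated molecules. With 22.4 kcal/mol as their median, eight of ten of the card's barriers fall between 17.3 kcal/mol and 25.4 kcal/mol. With each member left out in turn, the median of the others misses its barrier by 3.2 kcal/mol on the mean and comes within two kcal/mol for 31% of them. This reaction's own estimate, made without it, is 21.8 kcal/mol. The calculation on this reaction itself puts the barrier at 24.4 kcal/mol. Of the card's barriers eight in ten fill a range, and this one lies inside it. By 2.6 kcal/mol the estimate is too low: a miss smaller than the card's mean error, 3.2 kcal/mol. At the saddle point, in eight of ten of the card's reactions C7-C1 measures between 2.26 Å and 2.40 Å; the card's estimate is 2.32 Å, the calculated length 2.25 Å; in eight of ten of the card's reactions O5-C4 measures between 1.99 Å and 2.11 Å; the card's estimate is 2.05 Å, the calculated length 2.11 Å.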